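In `C[C@H:5]1[CH:9]=[C:2](c2cccc(C#N)c2)[CH2:3][S:4]1(=O)=O>>C/[CH:5]=[CH:9]/[C:2](c1cccc(C#N)c1)=[CH2:3].O=[S:4]=O`, two bonds have to break, C5-S4 and C3-S4. No new bond joins atoms that were apart. C5-C9 rises to a double bond, C2-C3 rises to a double bond, and C9-C2 drops to a single bond. The ring as drawn has five members: C5, C9, C2, C3 and S4. S4 carries two oxygens, C5 carries the methyl group, C2 carries the aryl ring with its cyano group, and C3 is a methylene carbon. Both breaking bonds end at S4, so that atom leaves with its two oxygens, and C5, C9, C2 and C3 remain as a chain of four carbons. As drawn, from left to right, this step is a cheletropic loss of sulfur dioxide from a 3-sulfolene to a diene.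

On which structures do the energies of this step rest? The saddle point and the minima on both sides were optimised at B3LYP-D3(BJ)/def2-SVP, and every other level here is a single point on those geometries.

How high does the saddle point lie above the reactant, and what does each level make of it? As a convention, the level is B3LYP-D3(BJ)/def2-SVP in the gas phase and the energies are given in electronic energy, unless something else is named; a barrier is counted from the reactant at its lowest located minimum. For this saddle point, keeping the structures of the saddle point and of the minima on both sides as B3LYP-D3(BJ)/def2-SVP gave them, the barrier in electronic energy above the reactant at its lowest located minimum in the gas phase is 18.9 kcal/mol at B3LYP-D3(BJ)/def2-SVP, 21.0 kcal/mol at B3LYP/6-31G(d), 21.1 kcal/mol at B3LYP-D3(BJ)/6-31G(d), 26.7 kcal/mol at M06-2X/6-311+G(d,p), 28.9 kcal/mol at M06-2X/6-31G(d) and 27.2 kcal/mol at ωB97X-D/def2-SVP.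

Now the other end of the step: what lies between the ring and the two separate molecules, the diene and sulfur dioxide? The geometry's own level assigns the step a reaction energy of 9.2 kcal/mol in electronic energy between the separate, relaxed molecules of the two sides at B3LYP-D3(BJ)/def2-SVP in the gas phase. Next come a reaction energy of 4.8 kcal/mol in electronic energy between the separate, relaxed molecules of the two sides at B3LYP/6-31G(d)//B3LYP-D3(BJ)/def2-SVP in the gas phase and a reaction energy of 12.2 kcal/mol in electronic energy between the separate, relaxed molecules of the two sides at B3LYP-D3(BJ)/6-31G(d)//B3LYP-D3(BJ)/def2-SVP in the gas phase. Then come a reaction energy of 13.9 kcal/mol in electronic energy between the separate, relaxed molecules of the two sides at M06-2X/6-311+G(d,p)//B3LYP-D3(BJ)/def2-SVP in the gas phase and a reaction energy of 16.2 kcal/mol in electronic energy between the separate, relaxed molecules of the two sides at M06-2X/6-31G(d)//B3LYP-D3(BJ)/def2-SVP in the gas phase. The remaining level gives a reaction energy of 12.7 kcal/mol in electronic energy between the separate, relaxed molecules of the two sides at ωB97X-D/def2-SVP//B3LYP-D3(BJ)/def2-SVP in the gas phase.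

How far does each single point stand from the barrier at the geometry's own level? Begin with the pair nearest in name to that level. Going from B3LYP-D3(BJ)/def2-SVP to B3LYP/6-31G(d)//B3LYP-D3(BJ)/def2-SVP, in electronic energy in the gas phase, raises the barrier, counted from the reactant at its lowest located minimum, by 2.1 kcal/mol, and going from B3LYP-D3(BJ)/def2-SVP to B3LYP-D3(BJ)/6-31G(d)//B3LYP-D3(BJ)/def2-SVP, in electronic energy in the gas phase, raises the barrier, counted from the reactant at its lowest located minimum, by 2.2 kcal/mol. The next pair carries a second name with two basis sets. Going from B3LYP-D3(BJ)/def2-SVP to M06-2X/6-311+G(d,p)//B3LYP-D3(BJ)/def2-SVP, in electronic energy in the gas phase, raises the barrier, counted from the reactant at its lowest located minimum, by 7.8 kcal/mol, and going from B3LYP-D3(BJ)/def2-SVP to M06-2X/6-31G(d)//B3LYP-D3(BJ)/def2-SVP, in electronic energy in the gas phase, raises the barrier, counted from the reactant at its lowest located minimum, by 10.1 kcal/mol. One level remains. Going from B3LYP-D3(BJ)/def2-SVP to ωB97X-D/def2-SVP//B3LYP-D3(BJ)/def2-SVP, in electronic energy in the gas phase, raises the barrier, counted from the reactant at its lowest located minimum, by 8.3 kcal/mol.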